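Start with what is drawn. The five-membered ring of `CS[c:1]1[cH:4][cH:9][cH:6]o1` carries a methylthio group on C1, right next to the ring oxygen. On the other side of that oxygen stands C6, which bears a hydrogen. The aldehyde `[O:3]=[CH:2]CF` has its carbonyl carbon C2 joined to O3, a hydrogen and a fluoromethyl group. The step as drawn is `CS[c:1]1o[cH:6][cH:9][cH:4]1.FC[CH:2]=[O:3]>>CS[C@@:1]12O[C@@H:6]([CH:9]=[CH:4]1)[O:3][C@@H:2]2CF`. C1-C2 and C6-O3 are the new bonds. C2-O3 drops to a single bond, C1-C4 and C9-C6 each drop to a single bond, and C4-C9 rises to a double bond. At the transition state the reacting atoms form a ring of six atoms, and the approach is exo.

As drawn, from left to right, this step is a hetero-Diels-Alder reaction of a diene with a heterodienophile.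

One would expect a hard start, since the ring should give up its stabilisation on the way to the saddle point. The forecaster reasoned that a simple aldehyde would be a weak partner too. The methylthio group was thought to feed electron density into the ring. The fluoromethyl group should draw density away and make C2 keener for electrons. The forecaster reasoned that these polar effects would ease the climb, but it reasoned that the lost ring stabilisation and the bending at the carbonyl carbon would still work against it. For the overall balance, the forecaster reasoned that two new single bonds would replace two pi bonds. It expected the lost ring stabilisation and the bridged framework to pay back part of that gain, so it expected the adduct to lie somewhat below the two partners.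

For the numbers that follow, energies are given in electronic energy at ωB97M-V/def2-TZVP//B3LYP-D3(BJ)/def2-SVP in the gas phase and a barrier is counted from the separated molecules, unless something else is named. The calculation finds a barrier of 24.1 kcal/mol above the separated molecules, in electronic energy at ωB97M-V/def2-TZVP//B3LYP-D3(BJ)/def2-SVP in the gas phase. The blind forecast of 25.0 kcal/mol for the barrier in electronic energy above the separated molecules at ωB97M-V/def2-TZVP//B3LYP-D3(BJ)/def2-SVP in the gas phase came out 0.9 kcal/mol too high, which counts as a hit.

Two partners need not start apart, and a second starting point sits at the reactant end of the path. The same saddle point also carries a barrier of 30.3 kcal/mol above the complex of the two partners, in electronic energy at ωB97M-V/def2-TZVP//B3LYP-D3(BJ)/def2-SVP in the gas phase. Counted from the complex of the two partners the barrier in electronic energy at B3LYP-D3(BJ)/def2-SVP in the gas phase is 9.7 kcal/mol higher than counted from the separated molecules. Keep basis-set superposition in mind: with a double-zeta basis, partners that sit close use each other's basis functions, so the complex and the saddle point both come out a few kcal/mol too low relative to the separated molecules.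

Now keep the structures fixed and change only the method. One set of structures, the saddle point and the minima on both sides as optimised at B3LYP-D3(BJ)/def2-SVP, gives a barrier in electronic energy above the separated molecules in the gas phase of 20.9 kcal/mol at B3LYP-D3(BJ)/def2-SVP, 19.7 kcal/mol at M06-2X/6-31G(d), 22.2 kcal/mol at PBE0-D3(BJ)/def2-TZVP, 25.7 kcal/mol at ωB97X-D/6-311+G(d,p) and 24.1 kcal/mol at ωB97M-V/def2-TZVP. From B3LYP-D3(BJ)/def2-SVP to M06-2X/6-31G(d)//B3LYP-D3(BJ)/def2-SVP the barrier, counted from the separated molecules, falls by 1.2 kcal/mol; both barriers are in electronic energy in the gas phase. From B3LYP-D3(BJ)/def2-SVP to PBE0-D3(BJ)/def2-TZVP//B3LYP-D3(BJ)/def2-SVP the barrier, counted from the separated molecules, rises by 1.3 kcal/mol; both barriers are in electronic energy in the gas phase. From B3LYP-D3(BJ)/def2-SVP to ωB97X-D/6-311+G(d,p)//B3LYP-D3(BJ)/def2-SVP the barrier, counted from the separated molecules, rises by 4.8 kcal/mol; both barriers are in electronic energy in the gas phase.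

Last comes the surrounding medium. At B3LYP-D3(BJ)/def2-SVP, in electronic energy, a conductor-like polarizable continuum model of acetonitrile in place of the gas phase raises the barrier, counted from the separated molecules, by 1.3 kcal/mol; at B3LYP-D3(BJ)/def2-SVP, in electronic energy, the SMD (solvation model based on density) continuum model of acetonitrile in place of the gas phase raises the barrier, counted from the separated molecules, by 1.4 kcal/mol. Then the second liquid. At B3LYP-D3(BJ)/def2-SVP, in electronic energy, a conductor-like polarizable continuum model of toluene in place of the gas phase moves the barrier, counted from the separated molecules, by 0.7 kcal/mol: the two values count as about the same; at B3LYP-D3(BJ)/def2-SVP, in electronic energy, the SMD (solvation model based on density) continuum model of toluene in place of the gas phase moves the barrier, counted from the separated molecules, by 1.0 kcal/mol: the two values count as about the same.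

That leaves the question of where the step leads. This step has a reaction energy of 12.1 kcal/mol between the minima at the two ends of the path, in electronic energy at B3LYP-D3(BJ)/def2-SVP in the gas phase. It also has a reaction energy of 5.9 kcal/mol between the minima at the two ends of the path, in electronic energy at ωB97M-V/def2-TZVP//B3LYP-D3(BJ)/def2-SVP in the gas phase. The two sides show a reaction energy of -2.7 kcal/mol between the separate, relaxed molecules of the two sides, in electronic energy at ωB97M-V/def2-TZVP//B3LYP-D3(BJ)/def2-SVP in the gas phase. The blind forecast of -7.0 kcal/mol for the reaction energy in electronic energy between the separate, relaxed molecules of the two sides at ωB97M-V/def2-TZVP//B3LYP-D3(BJ)/def2-SVP in the gas phase came out 4.3 kcal/mol too low.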